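`C[C:3]1=[CH:10][CH2:4][S:2](=O)(=O)[CH2:8][CH:9]=[C:6]1c1ccc(F)cc1>>C/[C:3]([CH:10]=[CH2:4])=[C:6](\c1ccc(F)cc1)[CH:9]=[CH2:8].O=[S:2]=O`

`C[C:3]1=[CH:10][CH2:4][S:2](=O)(=O)[CH2:8][CH:9]=[C:6]1C(=O)C(F)(F)F>>C/[C:3]([CH:10]=[CH2:4])=[C:6](\C(=O)C(F)(F)F)[CH:9]=[CH2:8].O=[S:2]=O`

The pair shown is made of two reactions of a single class: each time, from left to right as drawn, a cheletropic loss of sulfur dioxide from a 2,7-dihydrothiepine 1,1-dioxide to a hexa-1,3,5-triene whose middle double bond is cis along the chain.

One change separates the two structures: C6 carries a 4-fluorophenyl group in the 4-fluorophenyl member and a trifluoroacetyl group in the trifluoroacetyl member.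

Left-hand side: one molecule, a seven-membered ring made of six carbons and one sulfur, with two oxygens on the sulfur. Right-hand side: two molecules, an open carbon chain with three alternating double bonds, and sulfur dioxide.

Two bonds break: C4-S2 and C8-S2. The ring is gone, and the sulfur has no bond to carbon on the right-hand side. No new bond joins two atoms that were unbonded on the left.

The double bonds change places along the carbon chain. C4-C10 rises to a double bond. C3-C6 rises to a double bond. C9-C8 rises to a double bond. C10-C3 drops to a single bond. C6-C9 drops to a single bond.

Now the position of the changed group. It is bonded to C6 on both sides, and C6 is itself an atom whose bonds change: a ring carbon double-bonded to C9 on the left, a chain carbon double-bonded to C3 on the right. C4 and C8, the two carbons bonded to sulfur, are further off: C9 stands between C6 and C8, and C3 and C10 stand between C6 and C4.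

At neither level is a structure relaxed again: reactants and products stand as optimised at B3LYP-D3(BJ)/def2-SVP; for both members the reaction energy is taken between the separate, relaxed molecules of the two sides, right-hand side less left-hand side; gas phase and electronic energy are common to the four reaction energies; two reaction energies within 1.0 kcal/mol of each other are too close to call; otherwise the more negative one is named as the lower.

The reaction energies at B3LYP-D3(BJ)/def2-SVP are 16.6 kcal/mol (the 4-fluorophenyl member) and 17.4 kcal/mol (the trifluoroacetyl member), 0.8 kcal/mol from each other: no lower member is named.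

The 4-fluorophenyl member's reaction energy at B3LYP-D3(BJ)/def2-TZVP amounts to 19.9 kcal/mol, the trifluoroacetyl member's to 21.5 kcal/mol; the two differ by 1.6 kcal/mol, with the 4-fluorophenyl member the lower.

The trifluoroacetyl member's reaction energy less the 4-fluorophenyl member's equals the energy of an exchange on paper, in which the trifluoroacetyl member's reaction runs forwards and the 4-fluorophenyl member's backwards.

From B3LYP-D3(BJ)/def2-SVP to B3LYP-D3(BJ)/def2-TZVP, +3.3 kcal/mol is the shift of the 4-fluorophenyl member's reaction energy and +4.1 kcal/mol that of the trifluoroacetyl member's: the difference goes from +0.8 kcal/mol to +1.6 kcal/mol, a change of 0.8 kcal/mol.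

In this class, where 128 pairs of 92 reactions are counted, a pair's difference changes by a median of 0.4 kcal/mol, against 3.4 kcal/mol for a reaction energy alone, both as sizes; in eight pairs out of ten the change is 0.8 kcal/mol or less; 82 pairs can be ranked at B3LYP-D3(BJ)/def2-SVP, and at B3LYP-D3(BJ)/def2-TZVP the ranking is unchanged in 71, reversed in none and lost, as too close, in 11; this pair is one of the pairs counted for the class.

On a further pair from this class, the difference at B3LYP-D3(BJ)/def2-SVP is kept as the estimate at B3LYP-D3(BJ)/def2-TZVP, with 0.8 kcal/mol either way covering eight cases out of ten; of the 82 ranked pairs the ranking survives in 71; one reaction energy alone shifts by 3.4 kcal/mol in the median, at least double the 0.4 kcal/mol of a difference; the counts compare one setting with the other and give no verdict on either level.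

The rule, applied to this pair, misses by 0.8 kcal/mol, within the 0.8 kcal/mol allowed; at B3LYP-D3(BJ)/def2-SVP no lower member can be named, while at B3LYP-D3(BJ)/def2-TZVP the 4-fluorophenyl member lies lower.

How often such an estimate holds was counted on some computed cases of the class; for further cases it may hold less often.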